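`Fc1ccccc1[C@@H:5]1[CH2:4][C:3](c2ccccc2)=[N:7]1`

Let us put the bonds on the board. C4-C5 has to break, and it is the one bond that is lost. C4-C3 rises to a double bond. N7-C5 rises to a double bond as well. C3-N7 drops to a single bond. We can now look at the whole change as drawn, `Fc1ccccc1[C@@H:5]1[CH2:4][C:3](c2ccccc2)=[N:7]1>>Fc1ccccc1/[CH:5]=[N:7]\[C:3](c1ccccc1)=[CH2:4]`.

The reactant, `Fc1ccccc1[C@@H:5]1[CH2:4][C:3](c2ccccc2)=[N:7]1`, is a ring of four atoms. Two carbons in that ring carry the substituents we need to keep in view: C3 bears the phenyl group, and C5 bears the fluorophenyl group and one hydrogen. C4 carries two hydrogens and becomes a methylene end. Once the ring is open, the chain runs from C4 through C3 and N7 to C5, with a double bond at each end.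

Here is the fork. The second path is `Fc1ccccc1[C@@H:5]1[CH2:4][C:3](c2ccccc2)=[N:7]1>>Fc1ccccc1/[CH:5]=[N:7]/[C:3](c1ccccc1)=[CH2:4]`, and it changes the same four bonds. The two paths therefore go by the name of their product: the Z-imine `[CH2:4]=[C:3](/[N:7]=[CH:5]\c1ccccc1F)c1ccccc1` and the E-imine `[CH2:4]=[C:3](/[N:7]=[CH:5]/c1ccccc1F)c1ccccc1`. The difference lies at the new double bond N7-C5, where the fluorophenyl group on C5 and C3 on N7 stand Z in one product and E in the other.

So we have some open questions. Where does each path end, relative to the reactant? How high is each saddle point? And what, at those saddle points, can we set side by side?

For all that comes now, energies are given in electronic energy at ωB97M-V/def2-TZVP//B3LYP-D3(BJ)/def2-SVP in the gas phase, unless something else is named, and a barrier is counted from the reactant at its lowest located minimum. We take the Z-imine path to its end, and the calculation has a reaction energy on the Z-imine path of 3.2 kcal/mol in electronic energy between the separate, relaxed molecules of the two sides at ωB97M-V/def2-TZVP//B3LYP-D3(BJ)/def2-SVP in the gas phase. Taken to its own end, the other path shows a reaction energy on the E-imine path of -1.1 kcal/mol in electronic energy between the separate, relaxed molecules of the two sides at ωB97M-V/def2-TZVP//B3LYP-D3(BJ)/def2-SVP in the gas phase.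

Now for the climb to each saddle point, both reached from the one reactant. From the E-imine path to the Z-imine path the barrier in electronic energy above the reactant at its lowest located minimum at ωB97M-V/def2-TZVP//B3LYP-D3(BJ)/def2-SVP in the gas phase goes up by 8.4 kcal/mol, from 32.1 kcal/mol to 40.5 kcal/mol. With both saddle points on the board, the E-imine path is favoured over the Z-imine path, of the paths computed.

What can we say about the two transition states themselves? The bond orders are of Wiberg's kind, in the IAO basis and the charges are IAO charges, at B3LYP-D3(BJ)/def2-SVP. As for the position along each path, the transition state is central in both paths.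

Next we turn to the two atoms of the breaking bond. How does the charge on C4 compare between the two saddle points? The charge on C4 at the E-imine transition state, -0.35 e, and that at the Z-imine transition state, -0.34 e, are about the same. And at the other end of the bond? There the optimised structures have C5 with a charge of 0.04 e at the E-imine transition state and C5 with a charge of 0.06 e at the Z-imine transition state.

One last question remains for the board: how do the two barriers look at the level used for the geometries? The barrier in electronic energy above the reactant at its lowest located minimum at B3LYP-D3(BJ)/def2-SVP in the gas phase on the E-imine path, 27.8 kcal/mol, is lower than that on the Z-imine path, 35.8 kcal/mol.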